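Which bonds have to be made and broken in `C[N+:9](C)([CH2-:8])[CH2:5][CH2:2]C#N>>C[N:9](C)[CH3:8].N#C[CH:2]=[CH2:5]`? As drawn, from left to right, this step is an alpha',beta elimination of a free ammonium ylide over five centres, the ylide carbon taking the beta hydrogen, giving an alkene and a tertiary amine. H2-C8 forms, while H2-C2 and C5-N9 break. The reactant `[CH2-:8][N+:9](C)(C)[CH2:5][CH2:2]C#N` is an ammonium ylide, neutral overall: N9 carries the formal positive charge and C8, a methylene carbon bonded to N9, carries the formal negative charge. N9 also bears two methyl groups and C5. C5 is a methylene carbon bonded to C2, and C2 bears the cyano group, H2 and one further hydrogen. C2-C5 rises to a double bond in acrylonitrile, `[CH2:5]=[CH:2]C#N`, where C5 is a terminal methylene carbon. C8 now bears the former H2 as a methyl carbon of trimethylamine, `C[N:9](C)[CH3:8]`, and N9 carries no formal charge. One level throughout, B3LYP-D3(BJ)/def2-SVP, gas phase, geometries and harmonic frequencies included; in this class one molecule passes through the saddle point; each barrier is taken from the reactant at its lowest located minimum. A barrier with zero-point energy is the electronic barrier plus the change in the energy that vibrations retain at absolute zero. This step's correction, -1.6 kcal/mol, is the barrier with zero-point energy, 1.3 kcal/mol, less the electronic barrier, 2.9 kcal/mol. The median of the corrections over 35 counted steps of this class is -3.2 kcal/mol; between -4.0 kcal/mol and -1.6 kcal/mol lie four of five; the step told here lies at the upper end of that range. Taking 3.2 kcal/mol off the electronic barrier of each of these steps gave the one with zero-point energy to within 1.6 kcal/mol in at least four cases in five: the margin to keep. Tried on this step: 2.9 kcal/mol with 3.2 kcal/mol taken off comes to -0.3 kcal/mol; the calculation gives 1.3 kcal/mol: 1.6 kcal/mol off, inside the margin.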